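Start with what changes in this step, `O=[N+]([O-])c1cccc([C:4](CCn2ccnc2)=[O:8])c1.[MnH:7]<-1<-2(<-[C-]#[O+])(<-[P:3](C(C)C)(CC[NH:5]2CC[P:6]1(C(C)C)C(C)C)C(C)C)<-[C-]#[O+]>>[Mn+:7]<-1<-2(<-[C-]#[O+])(<-[P:6](CC[NH:5]2CC[P:3]1(C(C)C)C(C)C)(C(C)C)C(C)C)<-[C-]#[O+].O=[N+]([O-])c1cccc([C@H:4](CCn2ccnc2)[O-:8])c1`: as the drawing has it, C4-H7 forms while Mn7-H7 breaks. The step is a hydride transfer from manganese to a carbonyl carbon, which gives an ion pair. What sits on the metal? At the start Mn7 holds two carbon monoxide ligands and an amine pincer with two diisopropylphosphino arms. In the drawing an arrow marks a bond for which the ligand gives both electrons. What carries the figures ahead? OrbMol v2 (a neural network potential) produced both energies and geometries. Now read the other partner. C4 is a ketone carbon, bonded to O8, to a ring bearing a nitro group, and to a chain ending in an imidazole ring. H7 sits on Mn7, and H5 sits on N5 of the pincer. The drawing leaves two questions open. Do the partners meet before H7 moves? The two drawn molecules form a single complex at the start. Which spin state applies? All three points were calculated with paired spins, as a singlet.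

Turn to the shape at the three points. What can you say of the outset and the finish? No bond lengths are given for the start and the end, as too few were checked. Now the top, with H7 between Mn7 and C4. C4-H7 is 1.69 Å at the top, and Mn7-H7 is 1.73 Å at the top. The angle Mn7-H7-C4 is 147° at the top. Look next at the oxygen. At the top O8-C4 stands at 1.24 Å, and at the top O8···H5 is 1.94 Å. At the top N5-H5 measures 1.02 Å. Then come the pincer atoms on the metal. At the top Mn7-N5 is 2.11 Å. Mn7-P6 reads 2.36 Å at the top, and Mn7-P3 is 2.28 Å at the top. What holds together at the finish? The drawing leaves it out, but at the end H7 is still held by Mn7 as well. At the end H5 is still on N5 and holds O8, and the two ions lie together as a pair.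

OrbMol v2 approximates ωB97M-V/def2-TZVPD, and a small network trained at that level on similar steps corrected the electronic energies. Now for the energies: how tall is the barrier? Energies are gas-phase electronic energy, measured from the starting form. The path crosses a saddle point 11.4 kcal/mol above the start. The start is one located arrangement of the partners, in one conformer, which need not be the lowest. The step ends 4.3 kcal/mol above its start, which leaves 7.1 kcal/mol for the reverse step. Electronic energies contain no zero-point energy, while a hydrogen moves in this step. Only this step of the cycle was calculated.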